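What happens when this oxoketene meets cyclobutanone, and how high is the barrier?

Good question; begin with the two structures as drawn: `CC(=O)OC[C:5](=[C:6]=[O:8])[C:9](C)=[O:3].C1C[C:2](=[O:10])C1>>CC(=O)OC[C:5]1=[C:9](C)[O:3][C:2]2(CCC2)[O:10][C:6]1=[O:8]`. The step drawn here, read from left to right, is a [4+2] cycloaddition of an alpha-oxoketene with a carbonyl compound to a 1,3-dioxin-4-one.

Look at what sits on the reacting atoms. In `CC(=O)OC[C:5](=[C:6]=[O:8])[C:9](C)=[O:3]` the ketene unit runs from C5 through C6 to O8, with a double bond on each side of C6. C6 bears nothing beyond C5 and O8. C5 carries two further groups: an acetoxymethyl group and the acetyl carbon C9. C9 bears a methyl group and its carbonyl oxygen O3. Read along the chain, O3, C9, C5 and C6 have a double bond at each end and a single bond in the middle. In `[O:10]=[C:2]1CCC1` the carbonyl carbon C2 holds O10 by a double bond and stands in a four-membered ring, with a methylene group on either side.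

Now the bonds. Two bonds form, and each joins one molecule to the other. The acetyl oxygen bonds to the ketone carbon: O3-C2 forms. The ketone oxygen bonds to the ketene carbon: C6-O10 forms. Along the chain, O3-C9 drops to a single bond, C9-C5 rises to a double bond and C5-C6 drops to a single bond. In the ketone, C2-O10 drops to a single bond.

The product `CC(=O)OC[C:5]1=[C:9](C)[O:3][C:2]2(CCC2)[O:10][C:6]1=[O:8]` has a new six-membered ring, with C2 between O3 and O10. C2 now bears these two oxygens and is the one atom shared with the four-membered ring. C6 bears O8 as a carbonyl oxygen, and the new double bond between C5 and C9 carries the acetoxymethyl and methyl groups.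

Electronic energies in the gas phase, barriers from the complex of the two partners; both levels on geometries from B3LYP-D3(BJ)/def2-SVP. The two molecules first bind to a complex that lies 0.8 kcal/mol below them at B3LYP/def2-SVP; from the separated molecules the saddle point stands at 8.6 kcal/mol: the barriers here count from the complex, where the climb starts. The depth of the complex is no sharp number here: in a double-zeta basis close partners borrow each other's basis functions, and that lowers both the complex and the transition state by a few kcal/mol against the separated molecules. Between B3LYP/def2-SVP and B3LYP-D3(BJ)/def2-SVP this step's barrier moves by -1.7 kcal/mol: from 9.4 kcal/mol to 7.7 kcal/mol. For that change the class's median is -0.7 kcal/mol over 248 steps computed alike; eight of ten lie between -1.7 kcal/mol and +1.4 kcal/mol; this step lies at the lower edge of that span. In eight of ten or more of these steps the class's median, added to the barrier at B3LYP/def2-SVP, gave the barrier at B3LYP-D3(BJ)/def2-SVP to within 2.1 kcal/mol: on a next step of the class computed alike allow for that much. For this step too the sum came within the allowance: 8.7 kcal/mol, 1.0 kcal/mol from its barrier at B3LYP-D3(BJ)/def2-SVP; without the median added the miss is 1.7 kcal/mol; this step is itself among the 248 steps counted.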